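Look at the board before you think about energies: `C/[N:9]=[N+:6](\C)[N-:5]C.N#CC[CH:8]=[CH2:2]>>C[N:9]1[N:6](C)[N:5](C)[C@H:8](CC#N)[CH2:2]1`. What sits on the reacting atoms? On the left you have a chain of three nitrogens, N9, N6 and N5, each carrying a methyl group. N6 bears the formal positive charge and N5 the formal negative one. On the right, C2 is a bare methylene end, while C8 carries one hydrogen and a cyanomethyl group, whose cyano group stands one methylene away from C8.

As drawn, from left to right, this step is a 1,3-dipolar cycloaddition of an azimine to an alkene.

What has to change? Two bonds form, N9-C2 and N5-C8. C2-C8 drops to a single bond, and so does N9-N6. The product is a ring of five atoms: N9, N6, N5, C8 and C2.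

How high should the climb be? The forecaster reasoned that the charge separation along the nitrogen chain would give the dipole a small frontier gap. The forecaster judged the alkene to be unactivated, with its cyano group acting only as a weak inductive withdrawer. The forecaster expected the amide-like N5 to be a good nucleophilic end and to engage that alkene with moderate ease. From all this you would expect a barrier like that of a dipole reacting with a plain alkene.

And the energy of the whole step? The forecaster reasoned that two strong carbon-nitrogen sigma bonds replacing two pi bonds should make it strongly downhill. The forecaster expected the three adjacent nitrogen lone pairs and the weak nitrogen-nitrogen single bonds of the ring to trim that gain. The forecaster thought that losing the dipole's delocalization would cost something too. You would therefore expect a moderately exothermic step, less so than for carbon-rich cycloadducts.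

Now to the numbers. Barriers are counted from the separated molecules; unless something else is named they are given in electronic energy, in the gas phase, at ωB97M-V/def2-TZVP//B3LYP-D3(BJ)/def2-SVP. The path computed for this step runs through the exo saddle point.

How high is the barrier, then? The calculation arrives at a barrier in electronic energy above the separated molecules at ωB97M-V/def2-TZVP//B3LYP-D3(BJ)/def2-SVP in the gas phase that comes to 21.6 kcal/mol. The blind forecast of 17.0 kcal/mol for the barrier in electronic energy above the separated molecules at ωB97M-V/def2-TZVP//B3LYP-D3(BJ)/def2-SVP in the gas phase was 4.6 kcal/mol too low.

What happens if you keep the geometries and change the method? With the saddle point and the minima on both sides kept as optimised at B3LYP-D3(BJ)/def2-SVP, the barrier in electronic energy above the separated molecules in the gas phase comes to 16.6 kcal/mol at B3LYP-D3(BJ)/def2-SVP, 20.5 kcal/mol at B3LYP-D3(BJ)/def2-TZVP, 18.6 kcal/mol at PBE0-D3(BJ)/def2-TZVP, 19.3 kcal/mol at ωB97X-D/def2-SVP and 21.6 kcal/mol at ωB97M-V/def2-TZVP.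

Now take each shift against the geometry's own level. Set against B3LYP-D3(BJ)/def2-SVP, B3LYP-D3(BJ)/def2-TZVP//B3LYP-D3(BJ)/def2-SVP raises the barrier, counted from the separated molecules, by 3.9 kcal/mol, both in electronic energy in the gas phase. In the same comparison, set against B3LYP-D3(BJ)/def2-SVP, PBE0-D3(BJ)/def2-TZVP//B3LYP-D3(BJ)/def2-SVP raises the barrier, counted from the separated molecules, by 2.0 kcal/mol, both in electronic energy in the gas phase. Likewise, set against B3LYP-D3(BJ)/def2-SVP, ωB97X-D/def2-SVP//B3LYP-D3(BJ)/def2-SVP raises the barrier, counted from the separated molecules, by 2.7 kcal/mol, both in electronic energy in the gas phase.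

Where does the step lead? The path closes with a reaction energy in electronic energy between the minima at the two ends of the path at ωB97M-V/def2-TZVP//B3LYP-D3(BJ)/def2-SVP in the gas phase that comes to -34.0 kcal/mol. You also find a reaction energy in electronic energy between the minima at the two ends of the path at B3LYP-D3(BJ)/def2-SVP in the gas phase that comes to -28.2 kcal/mol. Next comes a reaction energy in electronic energy between the separate, relaxed molecules of the two sides at ωB97M-V/def2-TZVP//B3LYP-D3(BJ)/def2-SVP in the gas phase that comes to -37.1 kcal/mol. The blind forecast of -28.0 kcal/mol for the reaction energy in electronic energy between the separate, relaxed molecules of the two sides at ωB97M-V/def2-TZVP//B3LYP-D3(BJ)/def2-SVP in the gas phase was 9.1 kcal/mol too high.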